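The question is what happens at the reacting atoms of `CC[C:5]#[N+:9][CH2-:4].C[C:7]#[C:2]c1cc(F)cc(F)c1>>CC[C:5]1=[N:9][CH2:4][C:2](c2cc(F)cc(F)c2)=[C:7]1C`, where C5-C7 and C4-C2 have to be made, and how the barrier of this step stands in its class. The step drawn here, read from left to right, is a 1,3-dipolar cycloaddition of a nitrile ylide to an alkyne. C5-C7 joins the ylide carbon that bears the ethyl group to the alkyne carbon that bears the methyl group. C4-C2 joins the methylene end of the ylide to the alkyne carbon that bears the aryl ring, a phenyl group with a fluorine at each of its two meta positions. No bond is drawn as breaking. The ylide is a chain of three heavy atoms: N9 stands in the middle with a formal positive charge and a triple bond to C5, and C4 is a methylene carbon with a formal negative charge and a single bond to N9. In the alkyne, C7 and C2 are joined by a triple bond. The product has a new five-membered ring of C5, N9, C4, C2 and C7, and it carries no formal charge. That ring holds two double bonds, C7-C2 and a carbon-nitrogen double bond at C5, and C4 is a ring methylene between N9 and C2. Both barriers are electronic energies in the gas phase, counted from the complex of the two partners, on geometries from B3LYP-D3(BJ)/def2-SVP. From B3LYP-D3(BJ)/def2-SVP to B3LYP-D3(BJ)/def2-TZVP this step's barrier goes from 11.5 kcal/mol to 11.9 kcal/mol: by +0.4 kcal/mol. That move has a median of +0.4 kcal/mol in its class (42 steps computed alike) and runs from -0.2 kcal/mol to +0.6 kcal/mol in eight of ten: this step lies inside that span. A small median move, +0.4 kcal/mol: the allowance is what to mind; for a next step computed alike expect the barrier at B3LYP-D3(BJ)/def2-TZVP within 0.6 kcal/mol of its barrier at B3LYP-D3(BJ)/def2-SVP plus the class's median: in the class itself that held for eight of ten or more of the steps. Taken as it is, this step's barrier at B3LYP-D3(BJ)/def2-SVP misses the one at B3LYP-D3(BJ)/def2-TZVP by 0.4 kcal/mol; once the median is added the distance is 0.0 kcal/mol (the sum: 11.9 kcal/mol): within the allowance. None of the 42 steps counted is this step.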